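The ring of atoms in which the bonds change draws its members from both molecules of `C1CO[B:9]([CH2:5][CH:8]=[CH2:1])O1.FC(F)C[CH:7]=[O:3]>>FC(F)C[C@H:7]([CH2:1][CH:8]=[CH2:5])[O:3][B:9]1OCCO1`. As drawn, from left to right, this step is an allylboration of an aldehyde. The boron compound `[CH2:1]=[CH:8][CH2:5][B:9]1OCCO1` holds B9 in a five-membered ring with two oxygen atoms and two methylene carbons. Outside that ring, B9 carries an allyl chain of three carbons: C5 is the methylene carbon bonded to boron, C8 is the middle carbon with one hydrogen, and C1 is the methylene end, joined to C8 by the double bond. C1 and C5 each bear two hydrogens and no other group. The aldehyde `[O:3]=[CH:7]CC(F)F` has its carbonyl group at C7 and O3. C7 bears one hydrogen and a methylene group, and that methylene group carries a difluoromethyl group, which places the carbon with both fluorine atoms two bonds from C7.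

At the saddle point six atoms make up the ring, a chair, running C1, C7, O3, B9, C5, C8 and back to C1. Two bonds form and one breaks. C1-C7 forms between the methylene end of the allyl chain and the carbonyl carbon. B9-O3 forms between boron and the carbonyl oxygen. C5-B9 breaks, and boron parts from the carbon chain. Three further bonds change their order. O3-C7 drops to a single bond, C1-C8 drops to a single bond, and C8-C5 rises to a double bond. The double bond of the allyl chain thus shifts by one position along the chain.

In the product `[CH2:5]=[CH:8][CH2:1][C@@H:7](CC(F)F)[O:3][B:9]1OCCO1`, C1 is a methylene group between C7 and C8, and C5 is the methylene end of the new double bond. C7 now bears one hydrogen, O3, C1 and the methylene group that leads to the difluoromethyl group. These are four different groups, and the product is drawn with one configuration at C7. B9 keeps its five-membered ring and carries O3 in place of C5, so the oxygen of the former aldehyde ends up bonded to boron.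

A bond's progress is the share made of its change in Wiberg bond order from end to end of the path; the energies, electronic, in the gas phase, at B3LYP-D3(BJ)/def2-SVP, count from the complex of the two partners. 9.0 kcal/mol is the barrier, -35.2 kcal/mol the reaction energy. At the saddle point C1-C7 measures 2.31 Å (bond order 0.28), B9-O3 measures 1.58 Å (bond order 0.64) and C5-B9 measures 1.69 Å (bond order 0.73). The 67 steps of its class, computed alike, have a median of 38% for how far the three forming and breaking bonds have come at the saddle point, and eight of ten lie between 29% and 45%; here it is 36% on the mean: this step lies inside that span. These steps split at their median reaction energy, -36.4 kcal/mol: the more downhill half has its saddle points at a median of 34%, the other half at 43%: in this class the bonds have come less far at the saddle points of the more downhill steps; this step is of the less downhill half. Over 87 classes computed alike the classes' saddle points lie at a median of 27% in the most downhill third of the classes, by their median reaction energies (-107.9 kcal/mol to -31.5 kcal/mol), of 39% in the middle third and of 51% in the third at the uphill end (-9.5 kcal/mol to +39.7 kcal/mol); this step's class, at -36.4 kcal/mol, stands in the first third; for related steps textbooks know this direction, the more downhill the earlier the saddle point, as the Hammond postulate. A next step of this step's class has 9 points to allow for around the class's median: eight of ten or more of its steps keep within that; less far the more downhill that next step is.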